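In `C[C:3]#[N+:7][O-:9].O=[N+]([O-])c1ccc([C:8](c2ccccc2)=[S:5])cc1>>C[C:3]1=[N:7][O:9][C@@:8](c2ccccc2)(c2ccc([N+](=O)[O-])cc2)[S:5]1`, a methyl group sits on C3 of the smaller molecule, and C3 is joined by a triple bond to N7. N7 carries a formal positive charge and holds O9, which carries a formal negative charge. This molecule is acetonitrile oxide. The other molecule is a diaryl thioketone. Its C8 is joined by a double bond to S5 and carries two aromatic rings: a plain phenyl ring and a phenyl ring with a nitro group para to C8. The nitro group stands on that ring and on no reacting atom, and S5 bears nothing but C8. Two bonds form: S5 attaches to C3 in the new bond C3-S5, and O9 attaches to C8 in the new bond O9-C8. As drawn, no bond breaks outright; C3-N7 drops to a double bond, and S5-C8 drops to a single bond. The product holds one new ring of five atoms. In it, C8 bears O9 and S5 beside its two aromatic rings and is a stereocentre, drawn in one configuration. C3 now bears S5 beside its methyl group, and the formal charges on N7 and O9 are gone.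

We have computed 34 reactions of this reaction's class ourselves and counted them into a card (the numbers of one class's reactions, counted together); as drawn, each of them is a 1,3-dipolar cycloaddition of a nitrile oxide to a thiocarbonyl group; without exception they pair a nitrile oxide with a thioaldehyde whose thioformyl group stands on a saturated carbon or an aromatic ring, or a thioketone; each holds 11 to 21 non-hydrogen atoms in all. Measured from the separated molecules, every barrier here is an electronic energy at ωB97M-V/def2-TZVP//B3LYP-D3(BJ)/def2-SVP in the gas phase. With 3.5 kcal/mol as their median, eight of ten of the card's barriers fall between 1.7 kcal/mol and 5.5 kcal/mol. As an estimate for a member left out, the median of the others has a mean absolute error of 1.2 kcal/mol; for 79% of the members it lies within two kcal/mol. Estimated from the other members alone, this reaction's barrier is 3.5 kcal/mol. Calculated, this reaction's barrier is 4.2 kcal/mol. This reaction's barrier falls inside the span of eight of ten of the card's barriers. The estimate missed by 0.7 kcal/mol, too low; that is smaller than the card's mean error of 1.2 kcal/mol. At the saddle point, eight of ten of the card's reactions show C3-S5 at 2.35 Å to 2.49 Å; estimate 2.43 Å, calculation 2.35 Å; eight of ten of the card's reactions show O9-C8 at 2.34 Å to 2.57 Å; estimate 2.49 Å, calculation 2.46 Å.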